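Question: starting from `[H]/[N:6]=[C:4](\C)[C:5](=[CH2:9])/[CH:1]=[CH:2]\N=C`, how does the ring closure to `C=N[C@@H:2]1[NH+:6]=[C:4](C)[C:5](=[CH2:9])[CH-:1]1` run, how high is its barrier, and where on the path does the saddle point lie?

On seeing the structures, the forecaster thought of an intramolecular addition in which the lone pair of the imine nitrogen N6 would swing onto the alkene carbon C2. The forecaster reasoned that the electrons of the double bond between C1 and C2 would be pushed onto C1, and that N6 would end up as a positively charged centre. The forecaster pictured a neutral conjugated chain that would turn into a species with separated charges. It reasoned that no surrounding medium would be there to ease that separation, and it expected this cost to govern the energetics. Some relief was expected from the spreading of the negative charge over the exocyclic methylene group and the neighbouring ring atoms. The forecaster thought that the cis arrangement of the chain would already bring N6 close to C2. Even so, the forecaster concluded that the step should cost energy overall and that the barrier should be high. The forecaster inferred that a product lying above the reactant would pull the transition state toward itself, so it expected the new bond to be rather short there and the saddle point to come late.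

Now the structures as drawn. C2-N6 forms, and nothing breaks. The product holds a five-membered ring built from four carbon atoms and one nitrogen atom. As drawn, C1 carries a formal negative charge and N6 a formal positive one, while the methyl group stays on C4 and the methylene group C9 stays outside the ring.

The geometry comes next. The optimised saddle point has a C2-N6 distance of 1.82 Å at the transition state, against a C2-N6 distance of 1.48 Å at the product end of the path. On this length, the blind forecast of 1.95 Å for C2-N6 at the transition state came out 0.13 Å too long, which counts as a hit.

For the electronic side a convention is needed: charges are IAO charges and bond orders are Wiberg bond orders in the IAO basis, at B3LYP-D3(BJ)/def2-SVP. The nitrogen begins as N6 with a charge of -0.43 e at the reactant end of the path and is found as N6 with a charge of -0.28 e at the transition state. Its partner begins as C2 with a charge of -0.05 e at the reactant end of the path and is found as C2 with a charge of 0.11 e at the transition state. The saddle point also shows C2-N6 with a bond order of 0.53 and C2-C1 with a bond order of 1.31. The other two bonds of the conjugated frame appear as C4-N6 with a bond order of 1.72 and C5-C9 with a bond order of 1.64.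

The energies follow, and for them what follows is electronic energy at ωB97M-V/def2-TZVP on geometries from B3LYP-D3(BJ)/def2-SVP in the gas phase wherever nothing else is named, with each barrier counted from the minimum at the reactant end of the path. The ring closure has a reaction energy of 28.4 kcal/mol in electronic energy between the minima at the two ends of the path at ωB97M-V/def2-TZVP//B3LYP-D3(BJ)/def2-SVP in the gas phase. The calculation finds a barrier of 41.3 kcal/mol in electronic energy above the minimum at the reactant end of the path at ωB97M-V/def2-TZVP//B3LYP-D3(BJ)/def2-SVP in the gas phase. The blind forecast of 38.0 kcal/mol for the barrier in electronic energy above the minimum at the reactant end of the path at ωB97M-V/def2-TZVP//B3LYP-D3(BJ)/def2-SVP in the gas phase came out 3.3 kcal/mol too low.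

What remains is the course of the path and the place of the saddle point on it. In the calculation, along the path the bonds change in one stage. For the new bond, C2-N6 has made 57% of its change in bond order at the transition state. The blind forecast that the transition state would be late does not hold: the saddle point is central.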